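Let us start with what is drawn, `C[C:9]([O:8][C@H:7](CO)[CH:2]=[CH2:5])=[CH2:4]`. The O8-C7 bond links two three-atom pieces. On one side C9 carries a methyl group and a double bond to the methylene C4. On the other side C7 carries a hydroxymethyl group and the vinyl unit made of C2 and the methylene C5. The two methylene ends can meet, so C4-C5 forms while O8-C7 breaks. In the drawn product `C[C:9](=[O:8])[CH2:4][CH2:5]/[CH:2]=[CH:7]/CO`, C9-O8 rises to a double bond and C7-C2 rises to a double bond. C4-C9 drops to a single bond and C2-C5 drops to a single bond. At the saddle point the reacting atoms form a ring of six atoms, in the boat shape.

What would one expect from this alone? The forecaster reasoned that no charges are created, so that the organisation of the cyclic arrangement should govern the climb. The forecaster thought the boat would lie above the chair for an open-chain substrate. It reasoned that the methyl group on C9 would help the new bond at C4. It thought the alcohol might stabilise the starting minimum and add to the climb. For the reaction energy, the forecaster argued that trading a weak ether bond and an enol ether double bond for a ketone carbonyl and a carbon-carbon single bond should release energy.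

Now we need a convention: the level is ωB97M-V/def2-TZVP//B3LYP-D3(BJ)/def2-SVP in the gas phase and the energies are given in electronic energy, unless something else is named; a barrier is counted from the reactant at its lowest located minimum. For this boat saddle point we find a barrier in electronic energy above the reactant at its lowest located minimum at ωB97M-V/def2-TZVP//B3LYP-D3(BJ)/def2-SVP in the gas phase that comes to 33.3 kcal/mol. On the height of the climb, the blind forecast of 33.0 kcal/mol for the barrier in electronic energy above the reactant at its lowest located minimum at ωB97M-V/def2-TZVP//B3LYP-D3(BJ)/def2-SVP in the gas phase was 0.3 kcal/mol too low, which counts as a hit. The product side comes with a reaction energy of -17.8 kcal/mol in electronic energy between the separate, relaxed molecules of the two sides at ωB97M-V/def2-TZVP//B3LYP-D3(BJ)/def2-SVP in the gas phase. The blind forecast of -19.0 kcal/mol for the reaction energy in electronic energy between the separate, relaxed molecules of the two sides at ωB97M-V/def2-TZVP//B3LYP-D3(BJ)/def2-SVP in the gas phase was 1.2 kcal/mol too low, which counts as a hit.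

From where do we count? Walking the path back from the saddle point ends in a minimum of its own, and from there we have a barrier in electronic energy above the minimum at the reactant end of the path at ωB97M-V/def2-TZVP//B3LYP-D3(BJ)/def2-SVP in the gas phase that comes to 33.1 kcal/mol.

Next we change the level and leave the geometries alone: keeping the structures of the saddle point and of the minima on both sides as B3LYP-D3(BJ)/def2-SVP gave them, the barrier in electronic energy above the reactant at its lowest located minimum in the gas phase is 26.0 kcal/mol at B3LYP-D3(BJ)/def2-SVP, 24.9 kcal/mol at B3LYP-D3(BJ)/6-31G(d), 34.3 kcal/mol at M06-2X/6-31G(d), 32.7 kcal/mol at ωB97X-D/def2-TZVP and 33.3 kcal/mol at ωB97M-V/def2-TZVP. Against the geometry's own level, going from B3LYP-D3(BJ)/def2-SVP to B3LYP-D3(BJ)/6-31G(d)//B3LYP-D3(BJ)/def2-SVP, in electronic energy in the gas phase, lowers the barrier, counted from the reactant at its lowest located minimum, by 1.1 kcal/mol. With another functional, going from B3LYP-D3(BJ)/def2-SVP to M06-2X/6-31G(d)//B3LYP-D3(BJ)/def2-SVP, in electronic energy in the gas phase, raises the barrier, counted from the reactant at its lowest located minimum, by 8.3 kcal/mol. And finally, going from B3LYP-D3(BJ)/def2-SVP to ωB97X-D/def2-TZVP//B3LYP-D3(BJ)/def2-SVP, in electronic energy in the gas phase, raises the barrier, counted from the reactant at its lowest located minimum, by 6.7 kcal/mol.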